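`CC(C)C/[CH:5]=[CH:4]\[CH2:7][SiH3:8]`

A: Si8-C5 has to be made and Si8-C7 has to be broken in `CC(C)C/[CH:5]=[CH:4]\[CH2:7][SiH3:8]>>CC(C)C[C@H:5]([CH:4]=[CH2:7])[SiH3:8]`.

B: Read the two sides for me, atom by atom.

A: On the left, C4 and C5 carry the double bond, C5 also bears the isobutyl group, and C7 is a methylene carbon that joins C4 to the silyl group. On the right, Si8 is bonded to C5, which now holds the isobutyl group, C4, silicon and one hydrogen, and C7 is a terminal methylene carbon.

B: So C7-C4 rises to a double bond and C4-C5 drops to a single bond, while Si8 keeps its three hydrogens.

A: Yes, and C4 stays bonded to C5 and C7 on both sides, with one hydrogen on it throughout. The chain of three carbons, C5, C4 and C7, stays whole, and Si8 is bonded to one end of it on the left and to the other end on the right.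

B: Name the step.

A: As drawn, from left to right, this step is a 1,3-silyl shift of an allylsilane.

B: Give me the conventions for what comes next.

A: For the energies, the level is B3LYP-D3(BJ)/def2-SVP in the gas phase and the energies are given in electronic energy, unless something else is named; a barrier is counted from the minimum at the reactant end of the path. For the bonds, by bond order is meant the Wiberg bond order in the IAO basis, by charge the IAO charge.

B: Take Si8 and its distances to C5 and C7.

A: In the calculation, 26% into the stretch of the path in which the bonds change, the electronic energy at B3LYP-D3(BJ)/def2-SVP in the gas phase stands at 40.1 kcal/mol above the minimum at the reactant end of the path; Si8-C5 is 2.54 Å long (bond order 0.09), Si8-C7 is 2.10 Å long (0.65).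

B: Where does the transition state lie?

A: The calculation finds that the transition state comes at 51% of the stretch of the path in which the bonds change.

B: What are the lengths of Si8-C5 and Si8-C7 at the transition state?

A: For Si8, C5 and C7, 51% into the stretch of the path in which the bonds change, the electronic energy at B3LYP-D3(BJ)/def2-SVP in the gas phase stands at 51.9 kcal/mol above the minimum at the reactant end of the path; Si8-C5 is 2.35 Å long (bond order 0.25), Si8-C7 is 2.35 Å long (0.26).

B: How far have these two bonds changed there, counted in bond order?

A: On that count, the two forming and breaking bonds have made 50% of their change in bond order at the transition state, on average: by that measure (under 40% early, over 60% late) it is central; where it lies on the way, in per cent of the stretch, is another measure.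

B: How high is the barrier?

A: The climb comes out as a 51.9 kcal/mol barrier in electronic energy above the minimum at the reactant end of the path at B3LYP-D3(BJ)/def2-SVP in the gas phase, with a 49.8 kcal/mol barrier in electronic energy above the minimum at the reactant end of the path at ωB97M-V/def2-TZVP//B3LYP-D3(BJ)/def2-SVP in the gas phase beside it. The path runs in one stage.

B: Si8 once more, with C5 and C7.

A: Computed along the path, 74% into the stretch of the path in which the bonds change, the electronic energy at B3LYP-D3(BJ)/def2-SVP in the gas phase stands at 42.5 kcal/mol above the minimum at the reactant end of the path; Si8-C5 is 2.15 Å long (bond order 0.60), Si8-C7 is 2.57 Å long (0.09).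

B: By the calculation, at 74% of that stretch the path is not yet at its end: the energy there lies 37.2 kcal/mol above the minimum at the product end of the path.

A: The calculation gives a reaction energy of 5.3 kcal/mol in electronic energy between the minima at the two ends of the path at B3LYP-D3(BJ)/def2-SVP in the gas phase.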